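Let us put the step on the board: `[CH:1]#[N+:3][S-:8].C[C:2](C)=[CH:5]C=O>>C[C:2]1(C)[S:8][N:3]=[CH:1][C@H:5]1C=O`. At first sight the forecaster pictured a high-energy, weakly bound dipole that would meet an enal activated by its carbonyl. As drawn, from left to right, this step is a 1,3-dipolar cycloaddition of a nitrile sulfide to an alkene. Partner A is `[CH:1]#[N+:3][S-:8]`, which bears C1, N3 and S8, and partner B is `C[C:2](C)=[CH:5]C=O`, which bears C2 and C5.

We read the drawing together. In partner A the chain runs from C1 through N3 to S8, with a formal plus charge on N3 and a formal minus charge on S8. In partner B, C2 carries two methyl groups and C5 carries the formyl group. Two bonds form, C1-C5 and S8-C2. The product holds a five-membered ring of sulfur, nitrogen and three carbons. We follow the path on which the formyl group is s-trans to the reacting double bond beside it.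

The forecaster reasoned from that first picture that the climb from the complex should be low. The forecaster thought that a large, soft sulfur would bond at long range and that the tertiary carbon C2 would resist close approach. It expected S8-C2 to stay long at the saddle point and C1-C5 to be the shorter of the two. The forecaster concluded that both forming bonds would still be long against their final lengths and that the dipole would be only partly bent, so the saddle point should come early.

Now we open the calculation and start with the geometry. Its saddle point has a C1-C5 distance of 2.21 Å at the transition state. The forecast of 2.20 Å for C1-C5 is 0.01 Å shorter than the calculated value and counts as a hit. The sulfur end of the new ring shows an S8-C2 distance of 2.76 Å. The forecast of 2.60 Å for S8-C2 is 0.16 Å shorter than the calculated value.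

Next we turn to the energy, and we fix our terms: barriers are counted from the complex of the two partners; unless something else is named they are given in electronic energy, in the gas phase, at ωB97M-V/def2-TZVP//B3LYP-D3(BJ)/def2-SVP. The step as a whole has a reaction energy in electronic energy between the minima at the two ends of the path at ωB97M-V/def2-TZVP//B3LYP-D3(BJ)/def2-SVP in the gas phase that comes to -38.9 kcal/mol. The distortion of the two partners comes next: the electronic distortion energy of partner B at B3LYP-D3(BJ)/def2-SVP in the gas phase, 8.2 kcal/mol, is smaller than that of partner A, 14.8 kcal/mol. The frontier orbitals sit beside this: the gap from the HOMO of partner A to the LUMO of partner B at B3LYP-D3(BJ)/def2-SVP, 4.7 eV, is smaller than the gap from the HOMO of partner B to the LUMO of partner A at B3LYP-D3(BJ)/def2-SVP, 6.1 eV. For the climb from the separated molecules, the 14.8 kcal/mol of electronic energy to distort partner A, the 8.2 kcal/mol of electronic energy to distort partner B and the electronic interaction energy of -18.3 kcal/mol between them add up to the barrier of 4.7 kcal/mol in electronic energy above the separated molecules at B3LYP-D3(BJ)/def2-SVP in the gas phase. Measured from the complex, the step has a barrier in electronic energy above the complex of the two partners at ωB97M-V/def2-TZVP//B3LYP-D3(BJ)/def2-SVP in the gas phase that comes to 15.6 kcal/mol. The blind forecast of 12.0 kcal/mol for the barrier in electronic energy above the complex of the two partners at ωB97M-V/def2-TZVP//B3LYP-D3(BJ)/def2-SVP in the gas phase lies 3.6 kcal/mol under the calculated value.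

That leaves the question of where on the path the saddle point stands. A word on terms: by bond order is meant the Wiberg bond order in the IAO basis, by charge the IAO charge, at B3LYP-D3(BJ)/def2-SVP. The two forming bonds are the place to look, and the bond order of C1-C5 at the transition state, 0.28, and that of S8-C2, 0.27, are about the same. Inside the partners we find a C1-N3 bond order of 2.26 at the transition state and a C5-C2 bond order of 1.48. Out at the other end, the ring has a C1-C5 distance of 1.51 Å at the product end of the path and an S8-C2 distance of 1.88 Å. On average the two forming bonds stand at 28% of their change in bond order at the transition state. The blind forecast that the transition state would be early holds: the saddle point is early.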